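Question: given only the drawn structures of `[CH:3]#[N+:6][NH-:2]` and `[CH2:5]=[C:8](C)OCC`, what would one forecast for the barrier, the forming bond lengths and the position of the transition state on the way to `CCO[C@]1(C)CC=NN1`, and what does the calculation return on each item?

The forecaster thought at once of a cycloaddition in which a three-atom unit adds across a carbon-carbon double bond. As drawn, the chain of C3, N6 and N2 carries a formal positive charge on N6 and a formal negative charge on N2, and the other molecule has an ethoxy group and a methyl group on C8 and two hydrogens on C5. C3-C5 forms and N2-C8 forms, and the product as drawn holds a ring of five atoms.

The forecaster reasoned that the ethoxy group would push electron density from C8 toward C5. It reasoned that C3 should carry the larger share of the empty frontier orbital of the three-atom unit, so that the contact of C5 with C3 would govern the bonding. The forecaster therefore expected C3-C5 to be the shorter of the two forming bonds at the saddle point. It expected N2-C8 to be the longer one, since C8 would be shielded by its methyl and ethoxy groups. On the barrier, the forecaster argued that the unsubstituted three-atom unit should be very reactive, and that the partner's filled orbital should help further. It thought that the substituents on C8 and the lost conjugation with the ethoxy group would add something back. The forecaster judged that two new sigma bonds paid for with pi bonds should release much energy, so that the transition state would come early with long forming bonds.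

Now to the computed answer, beginning with names: partner A is `[CH:3]#[N+:6][NH-:2]`, which bears N2, C3 and N6, and partner B is `[CH2:5]=[C:8](C)OCC`, which bears C5 and C8. The geometry comes before any energy. The optimised saddle point has C3-C5 measuring 2.19 Å at the transition state. The forecast of 2.15 Å for C3-C5 is 0.04 Å shorter than the calculated value and counts as a hit. The second contact in the same structure is N2-C8 measuring 2.71 Å. The forecast of 2.55 Å for N2-C8 is 0.16 Å shorter than the calculated value.

For the height of the saddle point a convention is needed: what follows is electronic energy at ωB97M-V/def2-TZVP on geometries from B3LYP-D3(BJ)/def2-SVP in the gas phase wherever nothing else is named, with each barrier counted from the separated molecules. Several functionals were applied to one set of geometries: with the saddle point and the minima on both sides kept as optimised at B3LYP-D3(BJ)/def2-SVP, the barrier in electronic energy above the separated molecules in the gas phase comes to 6.0 kcal/mol at B3LYP-D3(BJ)/def2-SVP, 8.8 kcal/mol at M06-2X/6-311+G(d,p), 7.9 kcal/mol at M06-2X/6-31G(d), 9.0 kcal/mol at ωB97X-D/6-311+G(d,p) and 10.1 kcal/mol at ωB97M-V/def2-TZVP. On that final entry, the blind forecast of 10.0 kcal/mol for the barrier in electronic energy above the separated molecules at ωB97M-V/def2-TZVP//B3LYP-D3(BJ)/def2-SVP in the gas phase lies 0.1 kcal/mol under the calculated value and counts as a hit.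

What remains is where the saddle point lies along the path, and bond orders speak to that. Here charges are IAO charges and bond orders are Wiberg bond orders in the IAO basis, at B3LYP-D3(BJ)/def2-SVP. Taken bond by bond, C3-C5 stands at 31% of its change in bond order at the transition state, and N2-C8 stands at 12% of its change in bond order. Over both, the two forming bonds have made 21% of their change in bond order on average. As to position, the blind forecast that the transition state would be early holds: this is an early transition state.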